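In `O=C1CC/[N+:8](=[CH:4]/c2ccccc2)[N-:3]1.C[CH:7]=[O:9]>>C[C@H:7]1[C@H:4](c2ccccc2)[N:8]2CCC(=O)[N:3]2[O:9]1`, the bonds to be made are C4-C7 and N3-O9. C4 carries the phenyl group and stands double-bonded to N8, the positively charged nitrogen of a five-membered ring; N3, its negatively charged neighbour in that ring, is bonded to the ring's carbonyl carbon. C7 is the carbonyl carbon of the aldehyde, with a methyl group on it, and O9 is its oxygen. In the drawn product C4-N8 drops to a single bond and C7-O9 drops to a single bond, and C4, C7, O9, N3 and N8 make up a new five-membered ring. As drawn, from left to right, this step is a 1,3-dipolar cycloaddition of an azomethine imine to a carbonyl group. This way round is one of two ways in which these two partners could add; calculation alone does not settle which way such partners take in an experiment.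

The saddle point between the two sides has the endo shape, and it was optimised at B3LYP-D3(BJ)/def2-SVP together with the minima on both sides. Every other level named below is a single point on those geometries. How high is the barrier at each level, and how large is the reaction energy? What does a change of level do to these numbers? Here the level is B3LYP-D3(BJ)/def2-SVP in the gas phase, energies are told in electronic energy and a barrier is measured from the separated molecules, save where something else is named.

Two single points stand beside the optimisation. The first changes the basis set alone. In the calculation, set against B3LYP-D3(BJ)/def2-SVP, B3LYP-D3(BJ)/def2-TZVP//B3LYP-D3(BJ)/def2-SVP raises the barrier, counted from the separated molecules, by 5.2 kcal/mol; both barriers are in electronic energy in the gas phase. The second keeps that basis set and changes the functional. On the same geometries, set against B3LYP-D3(BJ)/def2-SVP, M06-2X/def2-TZVP//B3LYP-D3(BJ)/def2-SVP raises the barrier, counted from the separated molecules, by 4.5 kcal/mol; both barriers are in electronic energy in the gas phase.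

The barriers themselves come next, in the same order of levels. The calculation finds that the barrier in electronic energy above the separated molecules in the gas phase, always with the saddle point and the minima on both sides as optimised at B3LYP-D3(BJ)/def2-SVP, comes to 27.0 kcal/mol at B3LYP-D3(BJ)/def2-SVP, 32.2 kcal/mol at B3LYP-D3(BJ)/def2-TZVP and 31.5 kcal/mol at M06-2X/def2-TZVP.

The other end of the path is the product, and the question there is the energy of the step as a whole. The step has a 17.4 kcal/mol reaction energy at B3LYP-D3(BJ)/def2-SVP in the gas phase, in electronic energy, between the separate, relaxed molecules of the two sides. The single point with the changed basis set assigns it a 24.3 kcal/mol reaction energy at B3LYP-D3(BJ)/def2-TZVP//B3LYP-D3(BJ)/def2-SVP in the gas phase, in electronic energy, between the separate, relaxed molecules of the two sides. The last level in the series brings a 13.7 kcal/mol reaction energy at M06-2X/def2-TZVP//B3LYP-D3(BJ)/def2-SVP in the gas phase, in electronic energy, between the separate, relaxed molecules of the two sides.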